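`N[CH:9]1C[N:2]=[N:7]C[C:8]1=O`

Start with the bonds. C9-N2 forms. C8-N7 forms. C9-C8 breaks. Between the two nitrogens, N7-N2 drops to a single bond. That is the whole list, and I hold on to it.

Now I read the reactant, `N[CH:9]1C[N:2]=[N:7]C[C:8]1=O`. It is a ring of six atoms. N2 and N7 stand next to each other, joined by a double bond. Each nitrogen carries a methylene group. One methylene leads to C9, which bears the amino group. The other methylene leads to C8, the carbonyl carbon. C9 and C8 are joined to each other, and that closes the ring.

Then the product, `N[CH:9]1C[N:2]1[N:7]1C[C:8]1=O`. C9, its methylene neighbour and N2 make one ring of three atoms. C8, its methylene neighbour and N7 make a second ring of three atoms. The two small rings hang on each other through the nitrogen-nitrogen bond alone. The amino group is still on C9. The carbonyl oxygen is still on C8.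

So one ring turns into two, in one step. At the saddle point the reacting atoms C9, N2, N7 and C8 form a ring of four atoms. The carbon-carbon side opens while each carbon turns to the nitrogen across from it.

What do I want to know? How high is the barrier of this step? What does the product cost against the reactant? And what does each other level give on the same set of structures?

The convention comes before any energy: energies are given in electronic energy at B3LYP-D3(BJ)/def2-SVP in the gas phase, unless something else is named, and a barrier is counted from the minimum at the reactant end of the path. The climb to the saddle point comes out as a barrier of 93.9 kcal/mol in electronic energy above the minimum at the reactant end of the path at B3LYP-D3(BJ)/def2-SVP in the gas phase. For the two ends of the path, the calculation finds a reaction energy in electronic energy between the minima at the two ends of the path at B3LYP-D3(BJ)/def2-SVP in the gas phase that comes to 44.0 kcal/mol.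

Now the other levels, one by one, as single points on these optimised structures. I begin with the level whose name stands closest to the geometry's own. Here I get a barrier of 93.3 kcal/mol in electronic energy above the minimum at the reactant end of the path at B3LYP/def2-SVP//B3LYP-D3(BJ)/def2-SVP in the gas phase. Against the geometry's own level, going from B3LYP-D3(BJ)/def2-SVP to B3LYP/def2-SVP//B3LYP-D3(BJ)/def2-SVP, in electronic energy in the gas phase, moves the barrier, counted from the minimum at the reactant end of the path, by 0.5 kcal/mol, which counts as about the same. The two minima are separated by a reaction energy in electronic energy between the minima at the two ends of the path at B3LYP/def2-SVP//B3LYP-D3(BJ)/def2-SVP in the gas phase that comes to 41.3 kcal/mol.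

Next name, next basis set. The single points yield a barrier of 95.3 kcal/mol in electronic energy above the minimum at the reactant end of the path at M06-2X/def2-TZVP//B3LYP-D3(BJ)/def2-SVP in the gas phase. Set beside the starting value, going from B3LYP-D3(BJ)/def2-SVP to M06-2X/def2-TZVP//B3LYP-D3(BJ)/def2-SVP, in electronic energy in the gas phase, raises the barrier, counted from the minimum at the reactant end of the path, by 1.4 kcal/mol. Alongside it stands a reaction energy in electronic energy between the minima at the two ends of the path at M06-2X/def2-TZVP//B3LYP-D3(BJ)/def2-SVP in the gas phase that comes to 41.7 kcal/mol.

One level is left. It brings a barrier of 98.1 kcal/mol in electronic energy above the minimum at the reactant end of the path at ωB97M-V/def2-TZVP//B3LYP-D3(BJ)/def2-SVP in the gas phase. With it comes a reaction energy in electronic energy between the minima at the two ends of the path at ωB97M-V/def2-TZVP//B3LYP-D3(BJ)/def2-SVP in the gas phase that comes to 46.6 kcal/mol. As for the shift, going from B3LYP-D3(BJ)/def2-SVP to ωB97M-V/def2-TZVP//B3LYP-D3(BJ)/def2-SVP, in electronic energy in the gas phase, raises the barrier, counted from the minimum at the reactant end of the path, by 4.2 kcal/mol.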